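`COC(=O)[CH:6]=[N+:8]=[N-:4].C[C:7]#[CH:5]>>COC(=O)[C@H:6]1[N:8]=[N:4][C:7](C)=[CH:5]1`

`COC(=O)[CH:6]=[N+:8]=[N-:4].CO[C:7]#[CH:5]>>COC(=O)[C@H:6]1[N:8]=[N:4][C:7](OC)=[CH:5]1`

As drawn, from left to right, either reaction is a 1,3-dipolar cycloaddition of a diazo compound to an alkyne.

One change separates the two drawings: the methyl member carries a methyl group on C7, and the methoxy member carries a methoxy group on that same atom, attached through its oxygen. C7 is itself a reacting atom, one of the two alkyne carbons that take a new bond. The diazo partner is identical in both reactions. It is a diazo ester: C6 bears one hydrogen and the methyl ester group, N8 is the central nitrogen with the formal positive charge, and N4 is the terminal nitrogen with the formal negative charge. The other partner is a terminal alkyne, with C7 triple-bonded to C5 and a hydrogen on C5.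

In both reactions two new bonds form, C6-C5 and N4-C7. No bond breaks outright. C6-N8 drops to a single bond, and C5-C7 drops from triple to a double bond. Each product is a neutral five-membered ring running C6, N8, N4, C7, C5. C6 is now a stereocentre holding the ester group and its hydrogen, N8 and N4 are joined by a double bond, and C7 keeps the varied group and is double-bonded to C5.

For either member a barrier is the height above the separated molecules; the geometries come from B3LYP-D3(BJ)/def2-SVP for both levels; two barriers that lie 1.0 kcal/mol or less apart count as too close to call; the numbers compared are electronic energies in the gas phase.

The barriers at M06-2X/def2-TZVP are 22.0 kcal/mol for the methyl member and 20.9 kcal/mol for the methoxy member: the two lie 1.1 kcal/mol apart, and the methoxy member has the lower barrier.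

At ωB97M-V/def2-TZVP one finds a barrier of 20.2 kcal/mol for the methyl member and of 18.9 kcal/mol for the methoxy member; the methoxy member's is the lower by 1.3 kcal/mol.

Going from M06-2X/def2-TZVP to ωB97M-V/def2-TZVP, the barrier of the methyl member moves by -1.8 kcal/mol, that of the methoxy member by -2.0 kcal/mol; the methoxy member's barrier less the methyl member's makes a gap of -1.1 kcal/mol before the change and of -1.3 kcal/mol after, a move of 0.2 kcal/mol.

Taking the counted pairs of the class together, 412 pairs of 386 reactions, a single barrier moves by a median of 1.7 kcal/mol, the gap of a pair by a median of 0.2 kcal/mol, signs left aside; eight of ten gaps stay within 0.5 kcal/mol; among the 314 pairs with a called gap at M06-2X/def2-TZVP the order is the same at ωB97M-V/def2-TZVP for 297, the other way round for none and too close to call for 17; the count takes in this pair too.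

As for a further pair of this class, the gap at ωB97M-V/def2-TZVP is usually found within 0.5 kcal/mol of the gap at M06-2X/def2-TZVP; a barrier by itself moves by 1.7 kcal/mol in the median, at least twice as far as a gap (0.2 kcal/mol); these numbers are on the change of level alone, not on how true either level is.

For this pair the gap's move is 0.2 kcal/mol: within the 0.5 kcal/mol that covers eight cases of ten; the order of the two holds, with the methoxy member the lower at M06-2X/def2-TZVP as at ωB97M-V/def2-TZVP.

How often such an estimate holds was counted on some computed cases of the class; for further cases it may hold less often.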